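`CC(=O)[CH:2]=[N+:9]=[N-:7].COC(OC)[C:5](C)=[CH2:1]`

Note to self, this one again. Five atoms make the ring in which the bonds change: C2, N9 and N7 from one molecule, C1 and C5 from the other. The reaction as drawn: `CC(=O)[CH:2]=[N+:9]=[N-:7].COC(OC)[C:5](C)=[CH2:1]>>COC(OC)[C@@:5]1(C)[C@H:2](C(C)=O)[N:9]=[N:7][CH2:1]1`. The step drawn here, read from left to right, is a 1,3-dipolar cycloaddition of a diazo compound to an alkene.

Reading the left side. C2 holds a hydrogen and an acetyl group and is double-bonded to N9, which carries the positive formal charge; N7 is the terminal nitrogen and carries the negative one. In the alkene, C5 holds a methyl group and a carbon with two methoxy groups, and is double-bonded to the methylene end, C1.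

Now the right side. C2 is joined to C5 and N7 to C1, so a ring closes, and those are the two bonds that form. C2-N9 drops to a single bond. C5-C1 drops to a single bond. N9 and N7 are drawn double to each other on both sides. Going round the new ring: C5, C2, N9, N7, C1. One shape note for the transition state: the carbonyl group on C2 is s-cis, its oxygen on the same side of its bond to C2 as the double bond C2-N9.

Three things to chase: where the transition state lies, how high it stands, and what the bond orders say about its position.

Conventions for these notes: unless the sentence names something else, read every energy as electronic energy at B3LYP-D3(BJ)/def2-SVP in the gas phase and every barrier as measured from the complex of the two partners. Also, the bond orders are of Wiberg's kind, in the IAO basis.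

Now along the path, from the reactant end. For the pairs C2-C5 and N7-C1, at 1% of the stretch of the path in which the bonds change, the electronic energy at B3LYP-D3(BJ)/def2-SVP in the gas phase is 10.0 kcal/mol above the complex of the two partners, with C2-C5 at 2.72 Å (bond order 0.05), N7-C1 at 2.53 Å (0.06).

Where does the transition state lie on this stretch? The transition state is reached at 46% of the stretch of the path in which the bonds change. What do C2-C5 and N7-C1 look like at that point? At 46% of the stretch of the path in which the bonds change, the electronic energy at B3LYP-D3(BJ)/def2-SVP in the gas phase is 22.3 kcal/mol above the complex of the two partners, with C2-C5 at 2.27 Å (bond order 0.35), N7-C1 at 2.09 Å (0.41). How high is the climb to it? The calculation gives a barrier of 22.3 kcal/mol at B3LYP-D3(BJ)/def2-SVP in the gas phase, in electronic energy, above the complex of the two partners. Right beside it stands a barrier of 25.8 kcal/mol at ωB97M-V/def2-TZVP//B3LYP-D3(BJ)/def2-SVP in the gas phase, in electronic energy, above the complex of the two partners. Is the transition state early or late by bond order? The two forming bonds have made 39% of their change in bond order at the transition state, on average: by that measure (under 40% early, over 60% late) it is early; where it lies on the way, in per cent of the stretch, is another measure. The path runs in one stage.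

Then C2-C5 and N7-C1 once more: at 100% of the stretch of the path in which the bonds change, the electronic energy at B3LYP-D3(BJ)/def2-SVP in the gas phase is 8.8 kcal/mol below the complex of the two partners, with C2-C5 at 1.69 Å (bond order 0.89), N7-C1 at 1.55 Å (0.96). Careful here: the point at 100% of that stretch is not the path's end: its energy stands 6.3 kcal/mol above the minimum at the product end of the path. The step has a -15.1 kcal/mol reaction energy at B3LYP-D3(BJ)/def2-SVP in the gas phase, in electronic energy, between the minima at the two ends of the path.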